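For the step `C[C:4]#[N+:9][CH-:6][C:8](OC(F)(F)F)=[CH2:5]>>C[C:4]1=[N:9][CH:6]=[C:8](OC(F)(F)F)[CH2:5]1`, which bonds change between which labelled atoms, what barrier does it have in two kinds of calculation, and what is to be allowed for on a next step of its class?

A methyl group sits on C4, and a trifluoromethoxy group sits on C8 through its oxygen. Beyond the methyl group, C4 is joined only to N9, by a triple bond, and N9 bears a formal positive charge. N9 is joined by a single bond to C6, a carbon with one hydrogen and a formal negative charge. C6 is joined by a single bond to C8, and C8 by a double bond to C5, a methylene end with two hydrogens. The reacting atoms of `[CH2:5]=[C:8]([CH-:6][N+:9]#[C:4]C)OC(F)(F)F` make up an open chain in the sequence C4, N9, C6, C8, C5, with C4 and C5 as its two ends.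

As drawn, from left to right, this step is a 1,5-electrocyclisation of a C-vinyl nitrile ylide.

The two ends of the chain join: C4-C5 is the one bond that forms, and no bond breaks. In the same step, C4-N9 goes from a triple to a double bond, C8-C5 drops to a single bond, and C6-C8 rises to a double bond. The product `C[C:4]1=[N:9][CH:6]=[C:8](OC(F)(F)F)[CH2:5]1` is a neutral five-membered ring of C4, N9, C6, C8 and C5, with the formal charges of the reactant gone. C5 is now a ring methylene between C4 and C8, and C4 bears the methyl group within a ring carbon-nitrogen double bond.

The geometries come from B3LYP-D3(BJ)/def2-SVP; the barriers, electronic energies in the gas phase, count from the reactant at its lowest located minimum. The barrier of this step: 14.0 kcal/mol at B3LYP-D3(BJ)/def2-SVP; 11.0 kcal/mol at ωB97M-V/def2-TZVP; the move, -3.0 kcal/mol. The 66 steps of its class computed alike show -2.7 kcal/mol in the median for that change, eight of ten between -3.4 kcal/mol and -2.2 kcal/mol: this step lies inside that span. What to allow for on a next step of this class computed alike: 0.7 kcal/mol around the barrier at B3LYP-D3(BJ)/def2-SVP with the class's median added, as in eight of ten or more of these steps. For this step too the sum came within the allowance: 11.3 kcal/mol, 0.3 kcal/mol from its barrier at ωB97M-V/def2-TZVP; without the median added the miss is 3.0 kcal/mol; this step is itself among the 66 steps counted.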